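The bonds to be made in `CO[c:1]1[cH:5][cH:4]o[cH:2]1.C1COC(C[CH:7]=[O:8])O1>>CO[C:1]1=[CH:5][C@@H:4]2O[C@H:2]1[C@H:7](CC1OCCO1)[O:8]2` are C2-C7 and C4-O8. C2 and C4 are the two ring carbons that flank the oxygen of the furan `CO[c:1]1[cH:5][cH:4]o[cH:2]1`, and C1, which lies between C2 and C5, carries the methoxy group. C7 and O8 are the carbon and the oxygen of the aldehyde group of `[O:8]=[CH:7]CC1OCCO1`, whose other end is a dioxolane ring joined through a methylene group. As drawn, C7-O8 drops to a single bond, C2-C1 and C5-C4 drop to single bonds, and C1-C5 rises to a double bond. The product side is the bridged bicycle `COC1=C[C@H]2O[C@@H](CC3OCCO3)[C@@H]1O2`. As drawn, from left to right, this step is a hetero-Diels-Alder reaction of a diene with a heterodienophile. At the saddle point the reacting atoms form a ring of six atoms, and the shape is endo.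

The saddle point and the minima on both sides were optimised at B3LYP-D3(BJ)/def2-SVP, and each other level named below is a single point on those geometries. How high is the barrier to closing C2-C7 and C4-O8 at that level? What becomes of that number at each other level? The setting, unless another is named: electronic energy, B3LYP-D3(BJ)/def2-SVP, the gas phase, with a barrier measured from the separated molecules.

The first comparison keeps the basis set: set against B3LYP-D3(BJ)/def2-SVP, B3LYP/def2-SVP//B3LYP-D3(BJ)/def2-SVP raises the barrier, counted from the separated molecules, by 9.4 kcal/mol; both barriers are in electronic energy in the gas phase. Next comes a level with another functional and another basis set: set against B3LYP-D3(BJ)/def2-SVP, M06-2X/6-31G(d)//B3LYP-D3(BJ)/def2-SVP moves the barrier, counted from the separated molecules, by 0.2 kcal/mol: the two values count as about the same; both barriers are in electronic energy in the gas phase. A third functional, on yet another basis set, stands next: set against B3LYP-D3(BJ)/def2-SVP, ωB97M-V/def2-TZVP//B3LYP-D3(BJ)/def2-SVP raises the barrier, counted from the separated molecules, by 3.0 kcal/mol; both barriers are in electronic energy in the gas phase. The remaining two levels share one functional and differ in basis set. With the first of them, set against B3LYP-D3(BJ)/def2-SVP, ωB97X-D/6-311+G(d,p)//B3LYP-D3(BJ)/def2-SVP raises the barrier, counted from the separated molecules, by 3.6 kcal/mol; both barriers are in electronic energy in the gas phase. With the second, set against B3LYP-D3(BJ)/def2-SVP, ωB97X-D/def2-TZVP//B3LYP-D3(BJ)/def2-SVP raises the barrier, counted from the separated molecules, by 5.6 kcal/mol; both barriers are in electronic energy in the gas phase.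

Now the barriers themselves, in the same order of levels. With the saddle point and the minima on both sides kept as optimised at B3LYP-D3(BJ)/def2-SVP, the barrier in electronic energy above the separated molecules in the gas phase comes to 16.0 kcal/mol at B3LYP-D3(BJ)/def2-SVP, 25.4 kcal/mol at B3LYP/def2-SVP, 15.8 kcal/mol at M06-2X/6-31G(d), 19.0 kcal/mol at ωB97M-V/def2-TZVP, 19.6 kcal/mol at ωB97X-D/6-311+G(d,p) and 21.6 kcal/mol at ωB97X-D/def2-TZVP.

Where do the two sides of the step lie relative to each other? The reference level assigns the step a reaction energy of -2.6 kcal/mol in electronic energy between the separate, relaxed molecules of the two sides at B3LYP-D3(BJ)/def2-SVP in the gas phase. The first two single points assign it a reaction energy of 6.7 kcal/mol in electronic energy between the separate, relaxed molecules of the two sides at B3LYP/def2-SVP//B3LYP-D3(BJ)/def2-SVP in the gas phase and a reaction energy of -10.2 kcal/mol in electronic energy between the separate, relaxed molecules of the two sides at M06-2X/6-31G(d)//B3LYP-D3(BJ)/def2-SVP in the gas phase. The third brings a reaction energy of -5.9 kcal/mol in electronic energy between the separate, relaxed molecules of the two sides at ωB97M-V/def2-TZVP//B3LYP-D3(BJ)/def2-SVP in the gas phase. The pair that shares one functional brings a reaction energy of -3.8 kcal/mol in electronic energy between the separate, relaxed molecules of the two sides at ωB97X-D/6-311+G(d,p)//B3LYP-D3(BJ)/def2-SVP in the gas phase and a reaction energy of -2.0 kcal/mol in electronic energy between the separate, relaxed molecules of the two sides at ωB97X-D/def2-TZVP//B3LYP-D3(BJ)/def2-SVP in the gas phase.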